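Start with the groups, read off the drawing: `CCC[C:6]#[N+:5][S-:2].CC(C)(C)[C:8]#[CH:9]>>CCC[c:6]1[n:5][s:2][c:8](C(C)(C)C)[cH:9]1`. As drawn, from left to right, this step is a 1,3-dipolar cycloaddition of a nitrile sulfide to an alkyne.

In `CCC[C:6]#[N+:5][S-:2]` a propyl group sits on C6, attached through its methylene carbon, and C6 is triple-bonded to N5. N5 carries the formal positive charge. It is also bonded to S2, which carries the formal negative charge and bears no other group. This molecule therefore offers a chain of three heavy atoms, C6, N5 and S2, with carbon at one end and sulfur at the other. In `[CH:9]#[C:8]C(C)(C)C` a tert-butyl group sits on C8, and its central carbon bears three methyl groups and no hydrogen. C9, at the other end of the triple bond, carries a single hydrogen. Neither starting molecule contains a ring.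

Two bonds form, and each joins one molecule to the other. C6-C9 is a new carbon-carbon bond, linking the carbon with the propyl group to the carbon with the hydrogen. S2-C8 is a new bond, linking sulfur to the carbon with the tert-butyl group. No bond breaks as drawn, and nitrogen and sulfur remain joined. The triple bond C6-N5 becomes a double bond when the ring is written with alternating bonds, and the triple bond C9-C8 does the same.

The product `CCC[c:6]1[cH:9][c:8](C(C)(C)C)[s:2][n:5]1` is an isothiazole, a five-membered ring of sulfur, nitrogen and three carbons, and it carries no formal charges. C6 bears the propyl group, C8 bears the tert-butyl group, and C9 bears its hydrogen.

Both barriers count from the separated molecules, at B3LYP-D3(BJ)/def2-SVP, with geometries and harmonic frequencies of that level, as ideal gases at 298.15 K and 1 atm each; in this class two molecules meet at the saddle point. From electronic to Gibbs free energy a barrier adds three changes: zero-point energy, thermal enthalpy, and entropy times minus the temperature. In electronic energy 5.6 kcal/mol, in free energy 17.6 kcal/mol: this reaction's correction comes to +12.0 kcal/mol. The entropy term alone comes to +11.7 kcal/mol: at the saddle point two molecules move as one unit, and free motion has turned into vibration. 337 reactions of the class are counted: their median correction is +12.0 kcal/mol, and four of five run from +10.6 kcal/mol to +13.8 kcal/mol; here it lies inside that range. A margin of 1.8 kcal/mol around the electronic barrier plus 12.0 kcal/mol took in at least four in five of these reactions: keep it for a further reaction. For this reaction the sum is 17.6 kcal/mol, the computed barrier 17.6 kcal/mol: a gap of 0.0 kcal/mol, inside the margin.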